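Take `C[N:8]([C:3](O)=[O:2])[C:4](=O)O>>C/[N:8]=[C:3](\O)[O:2][C:4](=O)O` and look at what sits on the reacting atoms: N8 bears a methyl group and two carboxyl carbons, C3 and C4, and each of those carbons carries a hydroxyl group and a carbonyl oxygen, with O2 as the carbonyl oxygen on C3. The class of this step gathers steps that start from one molecule, drawn from two public data sets and recomputed alike, in each of which, as here, a carbon-oxygen bond forms, a carbon-nitrogen bond breaks, a carbon-nitrogen single bond becomes a double bond and a carbon-oxygen double bond becomes a single bond. The class takes in which changing bonds share an atom and leaves out all else in a structure; in size the members go up to 10 non-hydrogen atoms. So what are you looking at here? You have one molecule, in which a single nitrogen holds two carboxyl groups. Which atoms take part in the change? There are four of them: N8, C3, O2 and C4. Now read the bonds off the labels: C4-O2 forms, N8-C4 breaks, N8-C3 rises to a double bond and C3-O2 drops to a single bond. At the saddle point, N8, C3, O2 and C4 make up a ring. And what is new in the product? The carboxyl carbon C4 now hangs on O2, and it still has its carbonyl oxygen and its hydroxyl group. O2 bridges C3 and C4. C3 bears N8 through a double bond, along with O2 and its hydroxyl group, while N8 bears C3 and the methyl group. Geometries from B3LYP-D3(BJ)/def2-SVP; on them electronic energies in the gas phase, barriers from the minimum at the reactant end of the path. Between M06-2X/def2-TZVP and ωB97M-V/def2-TZVP this step's barrier moves by -1.5 kcal/mol: from 49.4 kcal/mol to 47.9 kcal/mol. In its class, 122 steps computed alike, the same change comes to -2.3 kcal/mol in the median and to between -3.6 kcal/mol and -1.6 kcal/mol in eight of ten: this step lies over the upper end of that span. For a next step computed alike expect the barrier at ωB97M-V/def2-TZVP within 1.3 kcal/mol of its barrier at M06-2X/def2-TZVP plus the class's median: eight of ten or more of the counted steps lay inside. For this step the sum of 49.4 kcal/mol and the median is 47.1 kcal/mol; the barrier at ωB97M-V/def2-TZVP is 47.9 kcal/mol, 0.8 kcal/mol away, within the allowance; without the median the distance is 1.5 kcal/mol; that allowance is the span's longer side from the median: a step can lie beyond the end nearer the median and within the allowance. This step is itself among the 122 steps counted.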